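`C[CH:2]=[N+:8]=[N-:6].CCO[C:3]#[CH:5]`

A methyl group and one hydrogen sit on C2, an ethoxy group sits on C3, and one hydrogen sits on C5: `C[CH:2]=[N+:8]=[N-:6].CCO[C:3]#[CH:5]>>CCO[C:3]1=[CH:5][C@@H:2](C)[N:8]=[N:6]1`

As drawn, from left to right, this step is a 1,3-dipolar cycloaddition of a diazo compound to an alkyne.

What are the molecules on each side? On the left stand the diazo compound `C[CH:2]=[N+:8]=[N-:6]`, with C2 double-bonded to the positively charged N8 and N8 double-bonded to the negatively charged N6, and the alkyne `[CH:5]#[C:3]OCC`, with a triple bond between C3 and the terminal carbon C5. On the right stands one neutral molecule, `CCO[C:3]1=[CH:5][C@@H:2](C)[N:8]=[N:6]1`, with a ring of five atoms that runs C2, N8, N6, C3, C5.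

Which bonds are new? C2-C5 forms, and N6-C3 forms.

Which drawn bonds lose order? C2-N8 drops to a single bond. C5-C3, triple on the left, is a double bond on the right.

What has C2 become? Its four partners are now the methyl group, hydrogen, N8 and C5, all different, and the product is drawn with one defined configuration there.

Only the level of the energy changes: the geometries are those of B3LYP-D3(BJ)/def2-SVP; the energies are electronic, in the gas phase; a reaction energy is the difference between the separate, relaxed molecules of the two sides.

At B3LYP/def2-SVP this step's reaction energy is -59.9 kcal/mol; at B3LYP-D3(BJ)/def2-SVP it is -65.3 kcal/mol: a shift of -5.4 kcal/mol.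

Over 479 counted steps of this class, the shift has its median at -7.3 kcal/mol; -9.5 kcal/mol to -5.5 kcal/mol holds eight of ten; among those counted, this step lies over that span.

For a further step of this class, take 7.3 kcal/mol off its reaction energy at B3LYP/def2-SVP to estimate the one at B3LYP-D3(BJ)/def2-SVP; the margin is 2.2 kcal/mol (how far the span above reaches from its median); such a margin covers the move from one level to the other and says nothing of the error left at the second.

For this step the rule yields -59.9 kcal/mol less 7.3 kcal/mol, that is -67.2 kcal/mol; at B3LYP-D3(BJ)/def2-SVP the calculation gives -65.3 kcal/mol, 1.9 kcal/mol away, inside the margin; a step beyond the span's end nearer the median can still lie inside the margin, which is the span's longer side.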